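Which groups sit at the reacting atoms of `C[CH2:9][S:1][S@:3](c1cccc(C(F)(F)F)c1)=[O:6]>>C[CH:9]=[S:1].FC(F)(F)c1cccc([S:3][OH:6])c1`? C9 carries a methyl group and H9, and it is bonded to S1. S1 is bonded to S3, and S3 bears O6 and a benzene ring with a trifluoromethyl group. Which bonds have to change? H9-O6 forms, H9-C9 breaks and S1-S3 breaks, while C9-S1 rises to a double bond and S3-O6 drops to a single bond. As drawn, from left to right, this step is a syn elimination of a thiosulfinate over five centres, giving a thiocarbonyl compound and a sulfenic acid.

What should such a step cost? The forecaster reasoned that the sulfur next to C9 would weaken the carbon-hydrogen bond there. It reasoned that the growing carbon-sulfur pi bond would make up for the lost sulfur-sulfur bond. The methyl group on C9 should help slightly. And what of the far end of the step? The forecaster reasoned that the bonds lost and the bonds gained would roughly balance. It thought that the new carbon-sulfur pi bond and the new oxygen-hydrogen bond would be weak ones. The forecaster concluded that the step should be uphill in electronic energy.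

Before any height can mean anything, its terms must be stated. Energies are given in electronic energy at ωB97M-V/def2-TZVP//B3LYP-D3(BJ)/def2-SVP in the gas phase and a barrier is counted from the reactant at its lowest located minimum, unless something else is named. On those terms, the calculation arrives at a barrier that comes to 29.5 kcal/mol above the reactant at its lowest located minimum, in electronic energy at ωB97M-V/def2-TZVP//B3LYP-D3(BJ)/def2-SVP in the gas phase. The blind forecast of 28.0 kcal/mol for the barrier in electronic energy above the reactant at its lowest located minimum at ωB97M-V/def2-TZVP//B3LYP-D3(BJ)/def2-SVP in the gas phase lies 1.5 kcal/mol under the calculated value and counts as a hit.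

Is that the one number this saddle point has? The sceptic asks next what each kind of energy makes of it. With zero-point energy, the step shows a barrier that comes to 25.7 kcal/mol above the reactant at its lowest located minimum, in electronic energy with zero-point energy at ωB97M-V/def2-TZVP//B3LYP-D3(BJ)/def2-SVP in the gas phase. Enthalpy gives a barrier that comes to 25.4 kcal/mol above the reactant at its lowest located minimum, in enthalpy at ωB97M-V/def2-TZVP//B3LYP-D3(BJ)/def2-SVP in the gas phase. The free energy of activation is the difference in free energy between the saddle point and the reactant, the quantity that enters a rate constant. Here the step has a barrier that comes to 26.4 kcal/mol above the reactant at its lowest located minimum, in free energy (harmonic, 1 atm) at ωB97M-V/def2-TZVP//B3LYP-D3(BJ)/def2-SVP in the gas phase. What do the low modes do to it? The answer is a barrier that comes to 26.1 kcal/mol above the reactant at its lowest located minimum, in free energy (low modes after Grimme, 1 atm) at ωB97M-V/def2-TZVP//B3LYP-D3(BJ)/def2-SVP in the gas phase. And the standard state? The two remaining values are a barrier that comes to 26.4 kcal/mol above the reactant at its lowest located minimum, in free energy (harmonic, 1 M) at ωB97M-V/def2-TZVP//B3LYP-D3(BJ)/def2-SVP in the gas phase and a barrier that comes to 26.1 kcal/mol above the reactant at its lowest located minimum, in free energy (low modes after Grimme, 1 M) at ωB97M-V/def2-TZVP//B3LYP-D3(BJ)/def2-SVP in the gas phase.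

Does the height depend on the method? Keeping the structures of the saddle point and of the minima on both sides as B3LYP-D3(BJ)/def2-SVP gave them, the barrier in electronic energy above the reactant at its lowest located minimum in the gas phase is 16.9 kcal/mol at B3LYP-D3(BJ)/def2-SVP, 20.7 kcal/mol at B3LYP/6-31G(d), 23.6 kcal/mol at ωB97X-D/6-311+G(d,p) and 29.5 kcal/mol at ωB97M-V/def2-TZVP. How far do the two middle values stand from the starting one? With B3LYP-D3(BJ)/def2-SVP as the reference, B3LYP/6-31G(d)//B3LYP-D3(BJ)/def2-SVP gives a barrier, counted from the reactant at its lowest located minimum, that is 3.8 kcal/mol higher, in electronic energy in the gas phase. With B3LYP-D3(BJ)/def2-SVP as the reference, ωB97X-D/6-311+G(d,p)//B3LYP-D3(BJ)/def2-SVP gives a barrier, counted from the reactant at its lowest located minimum, that is 6.7 kcal/mol higher, in electronic energy in the gas phase.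

Does a surrounding continuum move the saddle point? At B3LYP-D3(BJ)/def2-SVP, in electronic energy, a conductor-like polarizable continuum model of acetonitrile in place of the gas phase moves the barrier, counted from the reactant at its lowest located minimum, by 0.9 kcal/mol: the two values count as about the same. Next, at B3LYP-D3(BJ)/def2-SVP, in electronic energy, the SMD (solvation model based on density) continuum model of acetonitrile in place of the gas phase moves the barrier, counted from the reactant at its lowest located minimum, by 0.4 kcal/mol: the two values count as about the same. Then, at B3LYP-D3(BJ)/def2-SVP, in electronic energy, a conductor-like polarizable continuum model of toluene in place of the gas phase moves the barrier, counted from the reactant at its lowest located minimum, by 0.5 kcal/mol: the two values count as about the same. Also, at B3LYP-D3(BJ)/def2-SVP, in electronic energy, the SMD (solvation model based on density) continuum model of toluene in place of the gas phase moves the barrier, counted from the reactant at its lowest located minimum, by 0.0 kcal/mol: the two values count as about the same.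

Where does the step lead? The path ends with a reaction energy of 10.1 kcal/mol between the minima at the two ends of the path, in electronic energy at ωB97M-V/def2-TZVP//B3LYP-D3(BJ)/def2-SVP in the gas phase. The same ends show a reaction energy of -0.5 kcal/mol between the minima at the two ends of the path, in electronic energy at B3LYP-D3(BJ)/def2-SVP in the gas phase. The separated molecules show a reaction energy of 19.6 kcal/mol between the separate, relaxed molecules of the two sides, in electronic energy at ωB97M-V/def2-TZVP//B3LYP-D3(BJ)/def2-SVP in the gas phase. The blind forecast of 9.0 kcal/mol for the reaction energy in electronic energy between the separate, relaxed molecules of the two sides at ωB97M-V/def2-TZVP//B3LYP-D3(BJ)/def2-SVP in the gas phase lies 10.6 kcal/mol under the calculated value.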